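`F/[CH:8]=[CH:2]/[CH2:4][B:7]1OCCO1`

I start with what is drawn. C8 carries the fluorine and a hydrogen, and it is double-bonded to C2. C2 is joined to the methylene carbon C4. C4 holds B7, and B7 sits in a five-membered ring with two oxygens and two carbons.

The step as drawn is `F/[CH:8]=[CH:2]/[CH2:4][B:7]1OCCO1>>F[C@@H:8]([CH:2]=[CH2:4])[B:7]1OCCO1`.

As drawn, from left to right, this step is a 1,3-borotropic shift of an allylboron compound.

So B7-C8 forms and B7-C4 breaks. C4-C2 rises to a double bond, and C2-C8 drops to a single bond.

How hard should this be? The forecaster reasoned that the lone pairs of the two ring oxygens would partly fill the empty orbital on boron. The forecaster concluded that this weaker acceptor should make the shift hard. It reasoned that fluorine on C8 should push the barrier up further.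

And the two ends? The forecaster thought that the step should give up an internal alkene for a terminal one. The forecaster judged that this loss should outweigh the help of fluorine beside boron. The forecaster expected the product to lie above the reactant.

Now I need a number. What follows is electronic energy at ωB97M-V/def2-TZVP on geometries from B3LYP-D3(BJ)/def2-SVP in the gas phase wherever nothing else is named, with each barrier counted from the reactant at its lowest located minimum.

I commit to the first figure: the calculation gives a barrier in electronic energy above the reactant at its lowest located minimum at ωB97M-V/def2-TZVP//B3LYP-D3(BJ)/def2-SVP in the gas phase that comes to 46.6 kcal/mol. On the height of the climb, the blind forecast of 38.0 kcal/mol for the barrier in electronic energy above the reactant at its lowest located minimum at ωB97M-V/def2-TZVP//B3LYP-D3(BJ)/def2-SVP in the gas phase lies 8.6 kcal/mol under the calculated value.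

Next I walk through the kinds of energy. With zero-point energy I have a barrier in electronic energy with zero-point energy above the reactant at its lowest located minimum at ωB97M-V/def2-TZVP//B3LYP-D3(BJ)/def2-SVP in the gas phase that comes to 45.4 kcal/mol. Enthalpy gives a barrier in enthalpy above the reactant at its lowest located minimum at ωB97M-V/def2-TZVP//B3LYP-D3(BJ)/def2-SVP in the gas phase that comes to 44.7 kcal/mol.

The free energy of activation is the free-energy gap between the saddle point and the reactant, the quantity that governs the rate of the step.

In the harmonic treatment I find a barrier in free energy (harmonic, 1 atm) above the reactant at its lowest located minimum at ωB97M-V/def2-TZVP//B3LYP-D3(BJ)/def2-SVP in the gas phase that comes to 48.5 kcal/mol. Treating the low modes after Grimme yields a barrier in free energy (low modes after Grimme, 1 atm) above the reactant at its lowest located minimum at ωB97M-V/def2-TZVP//B3LYP-D3(BJ)/def2-SVP in the gas phase that comes to 47.0 kcal/mol. Then comes the standard state, where the harmonic treatment yields a barrier in free energy (harmonic, 1 M) above the reactant at its lowest located minimum at ωB97M-V/def2-TZVP//B3LYP-D3(BJ)/def2-SVP in the gas phase that comes to 48.5 kcal/mol. The Grimme treatment at that standard state leaves me with a barrier in free energy (low modes after Grimme, 1 M) above the reactant at its lowest located minimum at ωB97M-V/def2-TZVP//B3LYP-D3(BJ)/def2-SVP in the gas phase that comes to 47.0 kcal/mol.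

Now I keep the geometries and change the method. The barrier in electronic energy above the reactant at its lowest located minimum in the gas phase, always with the saddle point and the minima on both sides as optimised at B3LYP-D3(BJ)/def2-SVP, comes to 47.3 kcal/mol at B3LYP-D3(BJ)/def2-SVP, 48.5 kcal/mol at B3LYP-D3(BJ)/6-31G(d), 49.8 kcal/mol at B3LYP-D3(BJ)/def2-TZVP, 47.6 kcal/mol at ωB97X-D/def2-TZVP and 46.6 kcal/mol at ωB97M-V/def2-TZVP.

I take the shifts one at a time. Set against B3LYP-D3(BJ)/def2-SVP, B3LYP-D3(BJ)/6-31G(d)//B3LYP-D3(BJ)/def2-SVP raises the barrier, counted from the reactant at its lowest located minimum, by 1.2 kcal/mol, both in electronic energy in the gas phase. Next, set against B3LYP-D3(BJ)/def2-SVP, B3LYP-D3(BJ)/def2-TZVP//B3LYP-D3(BJ)/def2-SVP raises the barrier, counted from the reactant at its lowest located minimum, by 2.5 kcal/mol, both in electronic energy in the gas phase. Then, set against B3LYP-D3(BJ)/def2-SVP, ωB97X-D/def2-TZVP//B3LYP-D3(BJ)/def2-SVP moves the barrier, counted from the reactant at its lowest located minimum, by 0.3 kcal/mol, which counts as about the same, both in electronic energy in the gas phase.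

Solvent comes last. For acetonitrile, going from the gas phase to a conductor-like polarizable continuum model of acetonitrile at B3LYP-D3(BJ)/def2-SVP, in electronic energy, moves the barrier, counted from the reactant at its lowest located minimum, by 0.6 kcal/mol, which counts as about the same. With its second model, going from the gas phase to the SMD (solvation model based on density) continuum model of acetonitrile at B3LYP-D3(BJ)/def2-SVP, in electronic energy, moves the barrier, counted from the reactant at its lowest located minimum, by 0.5 kcal/mol, which counts as about the same. For toluene, going from the gas phase to a conductor-like polarizable continuum model of toluene at B3LYP-D3(BJ)/def2-SVP, in electronic energy, moves the barrier, counted from the reactant at its lowest located minimum, by 0.4 kcal/mol, which counts as about the same. With its second model, going from the gas phase to the SMD (solvation model based on density) continuum model of toluene at B3LYP-D3(BJ)/def2-SVP, in electronic energy, moves the barrier, counted from the reactant at its lowest located minimum, by 0.3 kcal/mol, which counts as about the same.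

Where does the step lead? The path shows a 5.9 kcal/mol reaction energy in electronic energy between the minima at the two ends of the path at B3LYP-D3(BJ)/def2-SVP in the gas phase. The step has a 5.5 kcal/mol reaction energy in electronic energy between the minima at the two ends of the path at ωB97M-V/def2-TZVP//B3LYP-D3(BJ)/def2-SVP in the gas phase. The molecules give a 4.5 kcal/mol reaction energy in electronic energy between the separate, relaxed molecules of the two sides at ωB97M-V/def2-TZVP//B3LYP-D3(BJ)/def2-SVP in the gas phase. The blind forecast of 2.0 kcal/mol for the reaction energy in electronic energy between the separate, relaxed molecules of the two sides at ωB97M-V/def2-TZVP//B3LYP-D3(BJ)/def2-SVP in the gas phase lies 2.5 kcal/mol under the calculated value.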